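`CO[CH:1]=[C:3]=O.C1C[CH:6]=[CH:8]O1`

A methoxy group sits on C1 of the ketene `CO[CH:1]=[C:3]=O`; C1 also bears one hydrogen and is doubly bonded to C3, the carbon that carries the ketene oxygen. The alkene `C1C[CH:6]=[CH:8]O1` is a five-membered ring holding one oxygen and two methylene groups. Its double bond joins C6 and C8: C8 is bonded to the ring oxygen, C6 to a methylene group, and each bears one hydrogen. The product side is the single molecule `CO[C@@H:1]1[C:3](=O)[C@@H:8]2OCC[C@H:6]12`. As drawn, from left to right, this step is a [2+2] cycloaddition of a ketene with an alkene to a cyclobutanone.

C1-C6 is a new bond, joining the methoxy-bearing carbon to the alkene carbon that is bonded to the methylene group. C3-C8 is a new bond, joining the carbonyl carbon to the alkene carbon that is bonded to the ring oxygen. C1-C3 drops to a single bond, and C8-C6 drops to a single bond; no bond between the labelled atoms is gone. The product is a four-membered ring fused to a five-membered ring, and the two rings share one carbon-carbon bond. C3 is bonded to both C1 and C8. Each of C1, C6 and C8 is a stereocentre in the product as drawn.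

The geometries come from B3LYP-D3(BJ)/def2-SVP and stay the same at both levels; reaction energies are differences between the separate, relaxed molecules of the two sides; all energies are electronic energies in the gas phase. The reaction energy of this step is -35.4 kcal/mol at B3LYP-D3(BJ)/def2-SVP, -28.0 kcal/mol at B3LYP-D3(BJ)/def2-TZVP, a shift of +7.4 kcal/mol. For this class (85 counted steps), the median shift is +6.3 kcal/mol, with eight of ten between +5.6 kcal/mol and +7.1 kcal/mol; among those counted, this step lies over that span. For a further step in this class, its reaction energy at B3LYP-D3(BJ)/def2-SVP plus 6.3 kcal/mol stands for the one at B3LYP-D3(BJ)/def2-TZVP, usually to within 0.8 kcal/mol, that span's farthest reach from its median; such a margin covers the move from one level to the other and says nothing of the error left at the second. Worked on this step, -35.4 kcal/mol plus 6.3 kcal/mol makes -29.1 kcal/mol; the calculation at B3LYP-D3(BJ)/def2-TZVP has -28.0 kcal/mol; the two values lie 1.1 kcal/mol apart, outside the margin.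

How often such an estimate holds was counted on some computed cases of the class; for further cases it may hold less often.

B3LYP-D3(BJ)/def2-TZVP puts this step's reaction energy too high: on the same geometries ωB97M-V/def2-TZVP gives -35.5 kcal/mol.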